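The reaction as drawn is `COC(=O)[C@:11]12[CH:6]=[CH:10][C@H:2]([CH2:5][CH2:4]1)[C:1](C#N)=[C:9]2C#N>>COC(=O)[c:11]1[cH:6][cH:10][cH:2][c:1](C#N)[c:9]1C#N.[CH2:5]=[CH2:4]`, with the methyl ester group on the bridgehead carbon C11, one cyano group on the neighbouring C9, and a second cyano group on C1, next to the other bridgehead carbon, C2. The step drawn here, read from left to right, is a retro-Diels-Alder loss of an alkene from a bicyclooctadiene to an arene. The reactant is a bicyclic molecule in which C11 and C2 are linked by three bridges of two carbons each: C6 and C10 carry a double bond, C9 and C1 carry the double bond with the two cyano groups, and C4 and C5 form a saturated bridge of two methylene groups. Two molecules stand on the product side. One is the arene `COC(=O)[c:11]1[cH:6][cH:10][cH:2][c:1](C#N)[c:9]1C#N`, a methyl benzoate bearing two adjacent cyano groups, whose six-membered ring is built from C11, C6, C10, C2, C1 and C9. The other is ethene, `[CH2:5]=[CH2:4]`, made of C5 and C4. Two bonds break: C11-C4 and C2-C5. No bond forms between atoms that are unbonded in the reactant. C5-C4 rises to a double bond. C11-C6, C11-C9, C10-C2 and C2-C1, drawn single in the reactant, gain double-bond character as bonds of the arene ring, and C6-C10 and C1-C9, drawn double there, become ring bonds of the same kind. At the broken bonds, C11 is a quaternary carbon in the reactant and C2 carries a hydrogen atom. Both are drawn as stereocentres, and neither product has one. The level is B3LYP-D3(BJ)/def2-SVP in the gas phase, for geometries and harmonic frequencies too; a reaction energy here is the product side's energy less the reactant side's, taken between the separate, relaxed molecules of the two sides; in this class one molecule becomes two; free energies are for ideal gases at 298.15 K, each species at 1 atm. In electronic energy the reaction energy is 2.4 kcal/mol, in free energy -14.3 kcal/mol: this step's correction comes to -16.7 kcal/mol. One molecule ends as two, so vibration has turned into free motion: the entropy term alone comes to -13.8 kcal/mol; beside the entropy term stands -2.9 kcal/mol of zero-point energy and thermal enthalpy. Across all classes, over 8,144 computed steps in which one molecule becomes two (none larger than 24 non-hydrogen atoms), around a median of -15.1 kcal/mol, four in five of the corrections lie from -17.1 kcal/mol to -13.3 kcal/mol; for a similar step of a class not counted here: take 15.1 kcal/mol off its electronic reaction energy; margin 2.0 kcal/mol. That margin comes from the steps counted, most of which lose a small molecule, and does not hold for every class: many steps that split a molecule take off about 18 kcal/mol. The 149 steps counted for this class have their median correction at -16.5 kcal/mol, and four in five of the corrections lie between -17.0 kcal/mol and -15.8 kcal/mol; the step told here stands inside that range. The reaction energy in free energy of a further step of this class is estimated by its electronic reaction energy less 16.5 kcal/mol, the margin being 0.7 kcal/mol, as far as that range reaches from the median; a margin here is on the correction alone, not on the reaction energy's own accuracy. The coarser rule, worked on this step, gives -12.7 kcal/mol where the calculation has -14.3 kcal/mol: 1.6 kcal/mol apart, inside the coarser rule's margin of 2.0 kcal/mol. The class's rule on this step: 2.4 kcal/mol less 16.5 kcal/mol gives -14.1 kcal/mol, 0.2 kcal/mol from the computed -14.3 kcal/mol, inside the class's margin of 0.7 kcal/mol; of the two the class's rule lands nearer.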